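`[O-:8][c:9]1nnc(n2c1c(C(C)(C)C)c(n2)OCc1n(C)ncn1)-c1noc(C)c1.[CH3:7][Cl:5]`

What does it take to shift C7 from Cl5 to O8 in this step?

The reaction as drawn is `[O-:8][c:9]1nnc(n2c1c(C(C)(C)C)c(n2)OCc1n(C)ncn1)-c1noc(C)c1.[CH3:7][Cl:5]>>c1(OCc2n(ncn2)C)c(c2n(c(nn[c:9]2[O:8][CH3:7])-c2noc(C)c2)n1)C(C)(C)C.[Cl-:5]`.

The step is a displacement of halide from an alkyl halide by an aryloxide. In the reactants, C9 is a ring carbon of the substrate, bonded to O8, to a ring nitrogen and to a carbon at the ring fusion, and O8 bears the formal negative charge. The ring system of the substrate is a six-membered ring fused to a five-membered ring. On the five-membered ring, the carbon next to that fusion carbon carries a tert-butyl group, and the carbon beyond it carries an ether side chain. In the chloromethane, C7 carries three hydrogens besides Cl5. In the products, O8 is bonded to C7 and chloride is an anion of its own. So one bond forms, O8-C7, and one breaks, C7-Cl5.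

How long are these two bonds at the saddle point, compared with their lengths in the molecules on either side? In the calculation, the reactant side has C7-Cl5 of length 1.81 Å at the start of the path. The optimised saddle point shows 1.89 Å for O8-C7 and 2.37 Å for C7-Cl5 at the transition state. The product side has O8-C7 at 1.46 Å at the product end of the path.

What bond order does each of the two carry in that same structure, and what of the bond that joins O8 to the ring? On this point, GFN2-xTB gave both the charges and the Wiberg bond orders. The transition state has O8-C7 with a bond order of 0.45 in the transition state and C7-Cl5 with a bond order of 0.41. Beside them stands C9-O8 with a bond order of 1.36.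

Which partner gives electrons? The substrate has given up charge at the transition state, and the chloromethane has taken up charge at the saddle point.

That leaves the cost. The zero is the partners' complex, in gas-phase free energy (low modes after Grimme, 298 K, 1 atm), except where stated. Behind both geometries and energies stands OrbMol v2 (a neural network potential). The calculation gives this step a 23.4 kcal/mol barrier. The path began from a single starting conformer. The potential approximates ωB97M-V/def2-TZVPD.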